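The bonds to make and to break carry their atom labels in the reaction as drawn: `[BH3-:4][NH3+:6].C[C:7](C)=[N:2]c1cc(F)cc(F)c1>>[BH2:4][NH2:6].C[CH:7](C)[NH:2]c1cc(F)cc(F)c1`. The step drawn here, read from left to right, is a transfer of two hydrogens from an amine borane to an imine. Two bonds form, H6-N2 and H4-C7, and two bonds break, H6-N6 and B4-H4. The amine borane `[BH3-:4][NH3+:6]` consists of boron B4 bonded to nitrogen N6, with a formal negative charge on B4 and a formal positive charge on N6. B4 carries three hydrogens, H4 among them, and N6 carries three hydrogens, H6 among them. The imine `C[C:7](C)=[N:2]c1cc(F)cc(F)c1` has its double bond between C7 and N2. C7 carries two methyl groups and holds no hydrogen as drawn. N2 carries a phenyl ring with two fluorine atoms, each meta to the ring carbon attached to N2, and N2 holds no hydrogen as drawn either. The labels pair the atoms across the two molecules: H6 passes from nitrogen N6 to nitrogen N2, and H4 passes from boron B4 to carbon C7. The C7-N2 bond drops to a single bond. The phenyl ring, its two fluorine atoms and the methyl groups on C7 are the same on both sides as drawn. The product `C[CH:7](C)[NH:2]c1cc(F)cc(F)c1` is a secondary amine in which N2 now bears the former H6 and C7 now bears the former H4. In the other product, `[BH2:4][NH2:6]`, B4 and N6 each bear two hydrogens, and neither atom carries a formal charge. The geometries come from B3LYP-D3(BJ)/def2-SVP; the barriers, electronic energies in the gas phase, count from the separated molecules. 10.9 kcal/mol at M06-2X/def2-TZVP, 12.7 kcal/mol at ωB97M-V/def2-TZVP: this step's barrier moves by +1.8 kcal/mol between the two. Over 52 steps of the class, computed alike, that change has a median of +1.5 kcal/mol; its middle eight tenths run from +0.8 kcal/mol to +2.1 kcal/mol: this step lies inside that span. For a next step of this class computed alike: add the class's median to the barrier at M06-2X/def2-TZVP and allow for 0.7 kcal/mol: in eight of ten or more of these steps the sum lay that near the barrier at ωB97M-V/def2-TZVP. On this step itself 10.9 kcal/mol with the median added gives 12.4 kcal/mol, 0.3 kcal/mol from the 12.7 kcal/mol at ωB97M-V/def2-TZVP: within that allowance; taken as it is, the barrier at M06-2X/def2-TZVP misses that at ωB97M-V/def2-TZVP by 1.8 kcal/mol; this step is one of the 52 steps counted.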